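Question: in the step `CCC[Si:2](C)(C)[N:5](C)[C:6](C)=[O:7]>>CCC[Si:2](C)(C)[O:7]/[C:6](C)=[N:5]/C`, which bonds change, and what is to be allowed for on the barrier of a next step of its class? The bond to be made is Si2-O7, and the bond to be broken is Si2-N5. As drawn, from left to right, this step is a 1,3-shift of a silyl group from nitrogen to oxygen. Two further bonds change in the same step: N5-C6 rises to a double bond, and C6-O7 drops to a single bond.

The reactant is a neutral open-chain amide with a silyl group on its nitrogen. Si2 carries a propyl group, two methyl groups and N5. N5 carries Si2, a methyl group and C6, and it bears no hydrogen. C6 carries N5, a methyl group and O7, and it is joined to O7 by a double bond. O7 is bonded to C6 alone. The silyl group starts on N5, and O7 is reached from N5 through C6. The propyl group and the two methyl groups on Si2 keep their bonds to silicon, and the methyl groups on N5 and C6 stay where they are drawn.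

The product is a neutral open-chain isomer of the reactant. New in it are the Si2-O7 bond and the double bond between N5 and C6. O7 now bears Si2 and C6, N5 now bears its methyl group and the double bond to C6, and C6 bears its methyl group, O7 and N5. As drawn, O7 and the methyl group on N5 lie on opposite sides of that double bond.

On geometries from B3LYP-D3(BJ)/def2-SVP throughout: electronic energies in the gas phase, with barriers from the reactant at its lowest located minimum. This step's barrier reads 16.8 kcal/mol at B3LYP/def2-SVP and 18.5 kcal/mol at B3LYP-D3(BJ)/def2-SVP, a move by +1.7 kcal/mol. Eight of ten of the 137 steps of its class computed alike show a move between +0.6 kcal/mol and +1.5 kcal/mol, with a median of +1.0 kcal/mol: this step lies over the upper end of that span. What to allow for on a next step of this class computed alike: 0.5 kcal/mol around the barrier at B3LYP/def2-SVP with the class's median added, as in eight of ten or more of these steps. This step's own sum, 17.8 kcal/mol, misses its barrier at B3LYP-D3(BJ)/def2-SVP by 0.7 kcal/mol: more than the allowance; taken as it is, the barrier at B3LYP/def2-SVP misses that at B3LYP-D3(BJ)/def2-SVP by 1.7 kcal/mol; this step is itself among the 137 steps counted.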